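What sits at the reacting atoms? In `COC(=O)[C:3]1=[CH:6][C@H:11]2[CH2:7][CH2:8][C@@H:10]1[C:4](C#N)=[C:1]2C#N` they are the bridgehead carbons C10 and C11 and the methylene carbons C7 and C8. The ester group stands on C3 and a cyano group on C4, both next to C10; the second cyano group stands on C1, next to C11.

What does the whole step look like as drawn? It is `COC(=O)[C:3]1=[CH:6][C@H:11]2[CH2:7][CH2:8][C@@H:10]1[C:4](C#N)=[C:1]2C#N>>COC(=O)[c:3]1[cH:6][cH:11][c:1](C#N)[c:4](C#N)[cH:10]1.[CH2:7]=[CH2:8]`.

The step drawn here, read from left to right, is a retro-Diels-Alder loss of an alkene from a bicyclooctadiene to an arene.

Which bonds are gone on the product side? Two bonds break, C11-C7 and C10-C8, and these are the two links that attach the bridge of C7 and C8 to the bridgeheads. No link forms between atoms that stand apart in the reactant.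

What becomes of that bridge? It stands free as ethene, `[CH2:7]=[CH2:8]`, and C8-C7 rises to a double bond.

What becomes of the remaining atoms? They make up the arene `COC(=O)[c:3]1[cH:6][cH:11][c:1](C#N)[c:4](C#N)[cH:10]1`, one benzene ring of C3, C6, C11, C1, C4 and C10. These six carbons already form a six-membered ring in the reactant, with double bonds drawn at C6-C3 and C4-C1. On the product side C11-C6, C11-C1, C3-C10 and C10-C4 gain double-bond character, and C6-C3 and C4-C1 are ring bonds of the arene. C10 and C11, saturated carbons with one hydrogen each in the reactant, are ring carbons of the arene.

Both reaction energies are taken between the separate, relaxed molecules of the two sides, the reactant side's energy being taken off the product side's; in this class one molecule becomes two; the geometries, the harmonic frequencies and the energies all come from one level, B3LYP-D3(BJ)/def2-SVP in the gas phase; each species counts as an ideal gas at 1 atm, 298.15 K.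

This step's reaction energy: 5.0 kcal/mol in electronic energy, -11.7 kcal/mol in free energy; the correction is -16.7 kcal/mol.

By itself the entropy term is -13.3 kcal/mol: each of the two products has translation and rotation of its own, where the one reactant had a single share; the rest of the correction, -3.4 kcal/mol, is zero-point energy and thermal enthalpy.

Class aside, over 8,144 computed steps in which one molecule becomes two, none larger than 24 non-hydrogen atoms, the corrections have their median at -15.1 kcal/mol; -17.1 kcal/mol to -13.3 kcal/mol holds four in five; where no class is known, take 15.1 kcal/mol off the electronic reaction energy and keep a margin of 2.0 kcal/mol. The margin is too narrow for some kinds of splitting, though, which take off about 18 kcal/mol.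

In this class by itself 149 steps are counted: a median correction of -16.5 kcal/mol, with four in five from -17.0 kcal/mol to -15.8 kcal/mol; this step's own correction lies inside that range.

For a further step of the class: take 16.5 kcal/mol off its electronic reaction energy to obtain the one in free energy; margin 0.7 kcal/mol (how far that range reaches from its median); neither margin says how accurate a reaction energy is at this level: each measures the spread of the correction.

On this step the coarser rule gives -10.1 kcal/mol against -11.7 kcal/mol computed: 1.6 kcal/mol apart, inside the coarser rule's margin of 2.0 kcal/mol.

Worked with the class's median, 5.0 kcal/mol less 16.5 kcal/mol comes to -11.5 kcal/mol, 0.2 kcal/mol from the computed -11.7 kcal/mol, inside the class's margin of 0.7 kcal/mol; here the class's rule comes nearer.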